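`C[CH:8](O)[O:1]/[N:3]=[N:9]/N`

Let us start at the board with the bonds. C8-N9 forms, and C8-O1 breaks. So the carbon C8, which carries a methyl group and a hydroxyl group, leaves the oxygen end of the chain and arrives at the nitrogen end. The whole step is `C[CH:8](O)[O:1]/[N:3]=[N:9]/N>>C[CH:8](O)[N:9](N)[N:3]=[O:1]`.

We read the reactant `C[CH:8](O)[O:1]/[N:3]=[N:9]/N` along its chain: C8 is bonded to O1, O1 to N3, N3 is drawn with a double bond to N9, and N9 carries an amino group. In the product `C[CH:8](O)[N:9](N)[N:3]=[O:1]` the carbon sits on N9, which keeps its amino group. O1-N3 rises to a double bond, and N3-N9 drops to a single bond. The skeleton of three atoms, O1, N3 and N9, stays connected throughout; only the carbon changes its place on it.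

What does the saddle point look like? C8 has to be in touch with both O1 and N9 while N3 bridges them, so the reacting atoms C8, O1, N3 and N9 form a ring of four atoms at the transition state.

The geometries we work with, the saddle point and the minima on both sides of it, come from B3LYP-D3(BJ)/def2-SVP; any other level we bring in is a single point on those structures. Now the questions for the board. How high is the barrier for moving C8 across? How does that number depend on the level we quote it at? And where does the product lie against the reactant?

Before any energy, our convention: unless something else is named, an energy here is an electronic energy at B3LYP-D3(BJ)/def2-SVP in the gas phase, and a barrier is counted from the minimum at the reactant end of the path.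

For the climb at the geometry's own level we write down a barrier of 46.4 kcal/mol in electronic energy above the minimum at the reactant end of the path at B3LYP-D3(BJ)/def2-SVP in the gas phase. The two ends of the path are separated by a 0.6 kcal/mol reaction energy in electronic energy between the minima at the two ends of the path at B3LYP-D3(BJ)/def2-SVP in the gas phase.

Next we take the closest relative on our list of levels. That single point yields a barrier of 46.8 kcal/mol in electronic energy above the minimum at the reactant end of the path at B3LYP/def2-SVP//B3LYP-D3(BJ)/def2-SVP in the gas phase. We note beside it that at B3LYP-D3(BJ)/def2-SVP, in electronic energy, the D3(BJ) dispersion term moves the barrier, counted from the minimum at the reactant end of the path, by 0.5 kcal/mol, which counts as about the same.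

Now we turn to the next level on our list. Here the calculation finds a barrier of 55.4 kcal/mol in electronic energy above the minimum at the reactant end of the path at M06-2X/def2-TZVP//B3LYP-D3(BJ)/def2-SVP in the gas phase. Against our starting point, in electronic energy in the gas phase, the change from B3LYP-D3(BJ)/def2-SVP to M06-2X/def2-TZVP//B3LYP-D3(BJ)/def2-SVP raises the barrier, counted from the minimum at the reactant end of the path, by 9.0 kcal/mol. For the two minima this level has a 2.1 kcal/mol reaction energy in electronic energy between the minima at the two ends of the path at M06-2X/def2-TZVP//B3LYP-D3(BJ)/def2-SVP in the gas phase.

One level remains. It returns a barrier of 51.7 kcal/mol in electronic energy above the minimum at the reactant end of the path at ωB97M-V/def2-TZVP//B3LYP-D3(BJ)/def2-SVP in the gas phase, and between the end points we note a 1.2 kcal/mol reaction energy in electronic energy between the minima at the two ends of the path at ωB97M-V/def2-TZVP//B3LYP-D3(BJ)/def2-SVP in the gas phase. Set beside the geometry's own level, in electronic energy in the gas phase, the change from B3LYP-D3(BJ)/def2-SVP to ωB97M-V/def2-TZVP//B3LYP-D3(BJ)/def2-SVP raises the barrier, counted from the minimum at the reactant end of the path, by 5.4 kcal/mol.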